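`Cl/[CH:4]=[CH:6]/[CH:5]=[CH:3]/CCC/[CH:8]=[CH:1]/Cl`

Start with the drawing. A chlorine sits on C4. Another chlorine sits on C1. C3 and C8 carry the chain between them, three methylene groups long. C6 and C5 carry only hydrogen. I write the step out: `Cl/[CH:4]=[CH:6]/[CH:5]=[CH:3]/CCC/[CH:8]=[CH:1]/Cl>>Cl[C@@H:4]1[CH:6]=[CH:5][C@@H:3]2CCC[C@H:8]2[C@@H:1]1Cl`. As drawn, from left to right, this step is an intramolecular Diels-Alder reaction.

Which bonds change? Two bonds form, C4-C1 and C3-C8. C6-C5 rises to a double bond. C4-C6 drops to a single bond. C5-C3 drops to a single bond. C1-C8 drops to a single bond. The product as drawn holds a six-membered ring fused to a five-membered ring. The ring fusion on this path is trans.

Before any number I set down what the forecaster expected from these structures. The forecaster expected one transition state and a single stage with no intermediate. The forecaster reasoned that the short tether would pull C3 and C8 together before the remote pair could approach. C3-C8 should therefore change first, and C4-C1 should trail it. It thought that the chlorines on C4 and C1 would hold that second bond back. The forecaster reasoned that an unactivated diene and a weakly activated chlorinated alkene would set the barrier. It thought that the trans closure would add to that barrier. The forecaster expected the transition state to be central and midway between reactant and product geometry.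

Now I walk the path. Unless something else is named, barriers are counted from the minimum at the reactant end of the path and given in electronic energy, in the gas phase, at B3LYP-D3(BJ)/def2-SVP. By bond order is meant the Wiberg bond order in the IAO basis, by charge the IAO charge. My eye goes to C4-C1 and C3-C8 on the climb, the two bonds that form. Once 27% of the stretch of the path in which the bonds change lies behind, the electronic energy at B3LYP-D3(BJ)/def2-SVP in the gas phase has come to 20.4 kcal/mol above the minimum at the reactant end of the path; C4-C1 measures 2.51 Å (bond order 0.14), C3-C8 measures 2.34 Å (0.18).

Where does the transition state lie? The transition state lies at 46% of the stretch of the path in which the bonds change. The blind forecast that the transition state would be central does not hold: the two forming bonds have made 36% of their change in bond order at the transition state, on average: by that measure (under 40% early, over 60% late) it is early; where it lies on the way, in per cent of the stretch, is another measure.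

And the height of that saddle point? The calculation gives a barrier that comes to 27.3 kcal/mol in electronic energy above the minimum at the reactant end of the path at ωB97M-V/def2-TZVP//B3LYP-D3(BJ)/def2-SVP in the gas phase. Right beside it stands a barrier that comes to 23.9 kcal/mol in electronic energy above the minimum at the reactant end of the path at B3LYP-D3(BJ)/def2-SVP in the gas phase. The blind forecast of 26.0 kcal/mol for the barrier in electronic energy above the minimum at the reactant end of the path at B3LYP-D3(BJ)/def2-SVP in the gas phase turned out 2.1 kcal/mol too high.

Do C4-C1 and C3-C8 change together or one after the other? C4-C1 reaches half of its change at 56% of the stretch of the path in which the bonds change, and C3-C8 reaches half of its change at 53% of that stretch. As to the sequence, the blind forecast that C3-C8 would change before C4-C1 along the path stays open: the calculation does not settle it.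

I take the next point and read C4-C1 and C3-C8 once more. Once 50% of the stretch of the path in which the bonds change lies behind, the electronic energy at B3LYP-D3(BJ)/def2-SVP in the gas phase has come to 23.5 kcal/mol above the minimum at the reactant end of the path; C4-C1 measures 2.26 Å (bond order 0.39), C3-C8 measures 2.12 Å (0.44). At 50% of that stretch the path is not yet at its end: the energy there lies 50.2 kcal/mol above the minimum at the product end of the path. The computed path carries a -26.7 kcal/mol reaction energy in electronic energy between the minima at the two ends of the path at B3LYP-D3(BJ)/def2-SVP in the gas phase. The blind forecast that the path would run in one stage holds: the path runs in one stage.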